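On the left of `CC(=O)N(C)[C:1]1=[CH:8][C@@H:5]2[CH2:9][CH2:4][C@H:3]1[C:7](C#N)=[C:2]2C#N>>CC(=O)N(C)[c:1]1[cH:8][cH:5][c:2](C#N)[c:7](C#N)[cH:3]1.[CH2:9]=[CH2:4]`, the bridgehead carbons C3 and C5 each hold one hydrogen and a bare two-carbon bridge, C4 and C9. Nothing sits on that bridge. All the substituents stand on the other two links between the bridgeheads. C1, next to C3, carries an amide nitrogen that also bears a methyl group and an acetyl group. C8, next to C5, carries a hydrogen. C7 and C2, next to C3 and C5, each carry a cyano group. C1-C8 and C2-C7 are the two double bonds as drawn. The bonds that must break are C3-C4 and C5-C9, and C4 and C9 leave as ethylene. The six carbons that stay form the benzene ring on the right, with all three substituents still in place.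

The step drawn here, read from left to right, is a retro-Diels-Alder loss of an alkene from a bicyclooctadiene to an arene.

What can a chemist say from the drawing alone? The forecaster reasoned that the unsubstituted parent would have to stretch two strong carbon-carbon single bonds at once before the ring stabilisation came back. The cyano groups and the growing ring stabilisation should bring the barrier somewhat under the parent's. The forecaster judged that two lost single bonds would roughly balance one new double bond plus the ring stabilisation in the parent. The forecaster expected the push-pull link between amide nitrogen and cyano groups in the product ring and the release of ethylene to tip this step moderately downhill.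

Now for the energies: barriers are counted from the reactant at its lowest located minimum; unless something else is named they are given in electronic energy, in the gas phase, at ωB97M-V/def2-TZVP//B3LYP-D3(BJ)/def2-SVP. The calculation finds a 37.9 kcal/mol barrier in electronic energy above the reactant at its lowest located minimum at ωB97M-V/def2-TZVP//B3LYP-D3(BJ)/def2-SVP in the gas phase. As for the climb, the blind forecast of 36.0 kcal/mol for the barrier in electronic energy above the reactant at its lowest located minimum at ωB97M-V/def2-TZVP//B3LYP-D3(BJ)/def2-SVP in the gas phase came out 1.9 kcal/mol too low, which counts as a hit.

The path has its own starting point, the minimum at its reactant end, and there the count gives a 35.2 kcal/mol barrier in electronic energy above the minimum at the reactant end of the path at ωB97M-V/def2-TZVP//B3LYP-D3(BJ)/def2-SVP in the gas phase.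

Now keep the structures and change the method. With the saddle point and the minima on both sides kept as optimised at B3LYP-D3(BJ)/def2-SVP, the barrier in electronic energy above the reactant at its lowest located minimum in the gas phase comes to 32.0 kcal/mol at B3LYP-D3(BJ)/def2-SVP, 31.9 kcal/mol at B3LYP-D3(BJ)/6-31G(d), 35.3 kcal/mol at M06-2X/def2-TZVP and 37.9 kcal/mol at ωB97M-V/def2-TZVP. Taken one at a time, going from B3LYP-D3(BJ)/def2-SVP to B3LYP-D3(BJ)/6-31G(d)//B3LYP-D3(BJ)/def2-SVP, in electronic energy in the gas phase, moves the barrier, counted from the reactant at its lowest located minimum, by 0.1 kcal/mol, which counts as about the same. Going from B3LYP-D3(BJ)/def2-SVP to M06-2X/def2-TZVP//B3LYP-D3(BJ)/def2-SVP, in electronic energy in the gas phase, raises the barrier, counted from the reactant at its lowest located minimum, by 3.3 kcal/mol.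

Where does the step lead?

The step shows a 2.0 kcal/mol reaction energy in electronic energy between the minima at the two ends of the path at ωB97M-V/def2-TZVP//B3LYP-D3(BJ)/def2-SVP in the gas phase. Its path also has a -2.0 kcal/mol reaction energy in electronic energy between the minima at the two ends of the path at B3LYP-D3(BJ)/def2-SVP in the gas phase. The fragments reach a 9.0 kcal/mol reaction energy in electronic energy between the separate, relaxed molecules of the two sides at ωB97M-V/def2-TZVP//B3LYP-D3(BJ)/def2-SVP in the gas phase. The blind forecast of -8.0 kcal/mol for the reaction energy in electronic energy between the separate, relaxed molecules of the two sides at ωB97M-V/def2-TZVP//B3LYP-D3(BJ)/def2-SVP in the gas phase came out 17.0 kcal/mol too low.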